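`C#[C:7][C:1](C)=O.CC[C:6]#[CH:5]`

Start with what is attached to the atoms that will react. C1 is a carbonyl carbon: it bears an oxygen through a double bond, a methyl group, and C7. C7 is an alkyne carbon, triple-bonded to a terminal carbon that carries one hydrogen. In the partner molecule, C6 carries an ethyl group, C5 carries a hydrogen, and C6-C5 is a triple bond. Here is the whole change as drawn: `C#[C:7][C:1](C)=O.CC[C:6]#[CH:5]>>C#[C:7]/[CH:5]=[C:6](/CC)[C:1](C)=O`.

Read it atom by atom. C1-C7 breaks. C6-C1 forms and C5-C7 forms, so the acetyl group stands on C6 and the ethynyl group on C5 in the drawn product, and C6-C5 drops to a double bond. At the transition state the reacting atoms form a ring of four atoms.

What would you expect from these structures alone? The forecaster reasoned that nothing would assist this step: no metal, no base, no solvent. It argued that four atoms would have to bond at once while a carbon-carbon single bond would be cleaved. It concluded that the barrier would be very high. And how should the bond changes be staggered? The forecaster thought that C1 would be the electrophilic site and that the alkyne would answer through C6. The forecaster expected C6 to reach toward C1 and C6-C1 to change before C5-C7. C1-C7 should loosen as C1 becomes tetrahedral, and then C7 should swing over to C5. The forecaster pictured a path in two stages through a single transition state. The forecaster expected a central transition state, with the cleavage and the two formations balanced there.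

Now to the calculation. The level is B3LYP-D3(BJ)/def2-SVP in the gas phase and the energies are given in electronic energy, unless something else is named; a barrier is counted from the complex of the two partners. The bond orders are of Wiberg's kind, in the IAO basis. You will follow three bonds along the path: C6-C1, C5-C7 and C1-C7. Each point gives its place on the stretch where the bonds change, its energy, and the length and bond order of each bond. Take a point on the climb. At 26% of the stretch of the path in which the bonds change the electronic energy at B3LYP-D3(BJ)/def2-SVP in the gas phase is 49.8 kcal/mol above the complex of the two partners, with C6-C1 at 1.97 Å (bond order 0.29), C5-C7 at 2.09 Å (0.17), C1-C7 at 1.52 Å (0.91).

Keep your eye on the same three bonds and go on to the top. Where does the transition state lie? The transition state lies at 40% of the stretch of the path in which the bonds change. How high is it? The climb comes out as a barrier of 58.6 kcal/mol in electronic energy above the complex of the two partners at B3LYP-D3(BJ)/def2-SVP in the gas phase. Beside it stands a barrier of 64.0 kcal/mol in electronic energy above the complex of the two partners at ωB97M-V/def2-TZVP//B3LYP-D3(BJ)/def2-SVP in the gas phase. For the height, the blind forecast of 52.0 kcal/mol for the barrier in electronic energy above the complex of the two partners at B3LYP-D3(BJ)/def2-SVP in the gas phase was 6.6 kcal/mol too low. The blind forecast that the transition state would be central does not hold: judged by how far the bond changes have come, the transition state is early.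

Do the bonds change together or one after the other? Compare the bond that goes with a bond that comes. Along the path C6-C1 changes before C1-C7. For those two bonds, C6-C1 is half changed at 38% of the stretch of the path in which the bonds change, and C1-C7 is half changed at 55% of that stretch. And the two new bonds, set against each other? The blind forecast that C6-C1 would change before C5-C7 along the path has the numbers on the climb leaning its way: they put C6-C1 ahead, though not by enough on every measure for a firm call. Taking the path as a whole, the forecast that the path would run in two stages does not hold: the path runs in one stage.

Now go past the saddle point and read the same three bonds once more. Set each length and bond order beside the values you saw on the climb. At 77% of the stretch of the path in which the bonds change the electronic energy at B3LYP-D3(BJ)/def2-SVP in the gas phase is 4.1 kcal/mol above the complex of the two partners, with C6-C1 at 1.54 Å (bond order 0.91), C5-C7 at 1.51 Å (1.04), C1-C7 at 1.99 Å (0.19). The point at 77% of that stretch is not the path's end: its energy stands 48.6 kcal/mol above the minimum at the product end of the path. The step carries a -44.5 kcal/mol reaction energy in electronic energy between the minima at the two ends of the path at B3LYP-D3(BJ)/def2-SVP in the gas phase.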